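The forecaster could see the drawn structures, the bonds that change, the level and the medium, and it could see no energy, length or bond order from the calculation. The reactant, `O=[C:7]1[CH2:8][CH2:2][N:3]1c1ccncc1`, contains a four-membered ring built from N3, C7, C8 and C2. C7 carries the carbonyl oxygen, C8 and C2 are the two methylene carbons, and N3 carries a pyridine ring attached through a carbon opposite the pyridine nitrogen. The drawn products are `O=[C:7]=[N:3]c1ccncc1`, which keeps N3, C7 and the pyridine ring, and `[CH2:8]=[CH2:2]`, which is made of C8 and C2 alone. The step drawn here, read from left to right, is a [2+2] cycloreversion of a beta-lactam to an alkene and an isocyanate. Two ring bonds break, C8-C7 and C2-N3. Across the ring, C8-C2 rises to a double bond, and N3-C7 likewise rises to a double bond.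

The forecaster asked what each of the two breaking bonds would leave behind as it stretched. The forecaster reasoned that stretching C8-C7 would place positive character on C7, where the nitrogen lone pair could relieve it. The forecaster thought the carbanion-like character left on C8 would be the cheaper cost. The forecaster argued that stretching C2-N3 would leave a primary carbocation-like centre at C2 with only a weak amide nitrogen to compensate. The forecaster concluded that C8-C7 should be the longer of the two bonds at the transition state. The pyridine ring on N3 was thought to dampen the donation from the nitrogen lone pair. The forecaster expected this to raise the barrier a little and to leave the difference between the two bonds intact. The forecaster assumed that trading two sigma bonds for two pi bonds would leave the fragmentation noticeably endothermic. The forecaster inferred a barrier from that balance. The forecaster reasoned that a reaction climbing uphill should have a late transition state, one resembling the products more than the reactant, with both breaking bonds elongated.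

The calculation takes up the same questions, beginning with the energy. Unless something else is named, an energy here is an electronic energy at ωB97M-V/def2-TZVP on geometries from B3LYP-D3(BJ)/def2-SVP in the gas phase, and a barrier is counted from the reactant at its lowest located minimum. The overall step carries a 21.5 kcal/mol reaction energy in electronic energy between the separate, relaxed molecules of the two sides at ωB97M-V/def2-TZVP//B3LYP-D3(BJ)/def2-SVP in the gas phase. For the passage from the ring to the transition state, the calculation gives a barrier of 60.5 kcal/mol in electronic energy above the reactant at its lowest located minimum at ωB97M-V/def2-TZVP//B3LYP-D3(BJ)/def2-SVP in the gas phase. The blind forecast of 57.0 kcal/mol for the barrier in electronic energy above the reactant at its lowest located minimum at ωB97M-V/def2-TZVP//B3LYP-D3(BJ)/def2-SVP in the gas phase came out 3.5 kcal/mol too low.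

The next question concerns the look of the transition state, and it needs a common measure for all four bonds. Bond orders are Wiberg bond orders in the IAO basis and charges are IAO charges, at B3LYP-D3(BJ)/def2-SVP. For the two ring bonds that break, the optimised structure carries a C8-C7 bond order of 0.45 at the transition state and a C2-N3 bond order of 0.20. The remaining two ring bonds carry a C8-C2 bond order of 1.43 and an N3-C7 bond order of 1.48. C8-C7 has made 53% of its change in bond order, and C2-N3 has made 80% of its change in bond order. The two breaking bonds have made 66% of their change in bond order on average. The blind forecast that the transition state would be late holds: the transition state is late.

The course of the change along the path can be read from the same bonds. On its overall shape, along the path the bonds change in one stage. Along the path C2-N3 changes before C8-C7. The four bonds of the ring are tied together in one number, a synchronicity of 0.80 at the transition state.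

The distances in the ring remain to be read, one breaking bond at a time. The path opens with C8-C7 measuring 1.54 Å at the reactant end of the path. The optimised structure has C8-C7 measuring 1.91 Å at the transition state. The forecast of 2.30 Å for C8-C7 came out 0.39 Å too long. The other breaking bond enters the path with C2-N3 measuring 1.47 Å at the reactant end of the path. The same optimised structure has C2-N3 measuring 2.27 Å at the transition state. The forecast of 2.05 Å for C2-N3 came out 0.22 Å too short.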